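Each reacting carbon carries a methyl group. In ethanimine, `[H]/N=[CH:2]/C`, the carbon C2 bears its methyl group and the hydrogen H2, and a double bond joins it to an imine nitrogen that carries one hydrogen of its own. In acetamide, `C[C:8](=O)[NH2:9]`, the carbonyl carbon C8 bears its methyl group and a double bond to oxygen, and a single bond joins it to the amino nitrogen N9. Both reacting carbons are thus carbons of a double bond, to nitrogen in one molecule and to oxygen in the other. All four species are neutral as drawn. The reaction as drawn is `[H]/N=[CH:2]/C.C[C:8](=O)[NH2:9]>>C[CH:8]=O.[H]/N=[C:2](/C)[NH2:9]`. What changes in this step is this: a carbon-hydrogen bond forms, a carbon-nitrogen bond forms, a carbon-hydrogen bond breaks and a carbon-nitrogen bond breaks; the class of this step holds steps that start from two molecules, taken from a public data set and computed anew, that share one pattern of such changes with it. In the steps of one class the same bonds change and the same ones share an atom; the members have at most 9 non-hydrogen atoms. The two carbons C2 and C8 trade partners. The C2-H2 bond breaks and the new C8-H2 bond forms, which carries H2 over to the carbonyl carbon. The C8-N9 bond breaks and the new N9-C2 bond forms, which carries the amino nitrogen over to the imine carbon. At the saddle point the reacting atoms C2, H2, C8 and N9 form a ring of four atoms. New in the products are the aldehyde hydrogen (the former H2) on C8 of acetaldehyde, `C[CH:8]=O`, and the amino group of N9 on C2 of acetamidine, `[H]/N=[C:2](/C)[NH2:9]`. Counted from the separated molecules: electronic energies, gas phase, geometries from B3LYP-D3(BJ)/def2-SVP throughout. Between M06-2X/def2-TZVP and ωB97M-V/def2-TZVP this step's barrier moves by +1.0 kcal/mol: from 72.7 kcal/mol to 73.7 kcal/mol. For that change the class's median is +1.0 kcal/mol over 60 steps computed alike; eight of ten lie between -0.5 kcal/mol and +1.5 kcal/mol; this step lies inside that span. Here the allowance outweighs the class's median move, +1.0 kcal/mol; for a next step computed alike expect the barrier at ωB97M-V/def2-TZVP within 1.5 kcal/mol of its barrier at M06-2X/def2-TZVP plus the class's median: the sum lay that near in eight of ten or more of the steps counted. Left as it stands, this step's 72.7 kcal/mol at M06-2X/def2-TZVP lies 1.0 kcal/mol from its barrier at ωB97M-V/def2-TZVP; the class's median added gives a sum of 73.7 kcal/mol, 0.0 kcal/mol away: within the allowance. The 60 steps counted include this step.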